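In `C/[N:2]=[N+:3](\C)[N-:8]C(=O)C(F)(F)F.O=[N+]([O-])[CH:7]=[CH2:9]>>C[N:2]1[N:3](C)[N:8](C(=O)C(F)(F)F)[C@H:7]([N+](=O)[O-])[CH2:9]1`, N2 carries a methyl group, N3 a second methyl group and N8 a trifluoroacetyl group, while C7 bears the nitro group and C9 is a methylene end. The step drawn here, read from left to right, is a 1,3-dipolar cycloaddition of an azimine to an alkene. N2-C9 and N8-C7 are the two new bonds, and they close a five-membered ring of N2, N3, N8, C7 and C9. N2-N3 drops to a single bond, and so does C9-C7.

The forecaster reasoned that the nitro group left the alkene strongly electron-poor, with C9 as its electrophilic end. It argued that N2 was the more electron-rich end of the dipole, and that the trifluoroacetyl group drained the lone pair of N8. The forecaster concluded that this polarised pairing would give a low barrier. On the energy of the whole step, the forecaster argued that two strong carbon-nitrogen sigma bonds would outweigh the pi bonds lost, and that the dipole would shed its charge separation. The forecaster expected a clearly exothermic step. It judged that the acyl group would temper this a little by stabilising the open dipole, and that the new ring would cost some energy.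

The question now is how high the climb goes. Unless something else is named, an energy here is an electronic energy at ωB97M-V/def2-TZVP on geometries from B3LYP-D3(BJ)/def2-SVP in the gas phase, and a barrier is counted from the separated molecules. The exo saddle point carries a 13.6 kcal/mol barrier in electronic energy above the separated molecules at ωB97M-V/def2-TZVP//B3LYP-D3(BJ)/def2-SVP in the gas phase. The blind forecast of 12.0 kcal/mol for the barrier in electronic energy above the separated molecules at ωB97M-V/def2-TZVP//B3LYP-D3(BJ)/def2-SVP in the gas phase came out 1.6 kcal/mol too low, which counts as a hit.

One saddle point can also be scored at several levels. On the geometries optimised at B3LYP-D3(BJ)/def2-SVP, the saddle point's and those of the minima on both sides, the barrier in electronic energy above the separated molecules in the gas phase comes to 6.3 kcal/mol at B3LYP-D3(BJ)/def2-SVP, 9.1 kcal/mol at ωB97X-D/def2-SVP, 15.7 kcal/mol at ωB97X-D/def2-TZVP and 13.6 kcal/mol at ωB97M-V/def2-TZVP. Two shifts can be read against the level of the geometries. Going from B3LYP-D3(BJ)/def2-SVP to ωB97X-D/def2-SVP//B3LYP-D3(BJ)/def2-SVP, in electronic energy in the gas phase, raises the barrier, counted from the separated molecules, by 2.8 kcal/mol. In the same comparison, going from B3LYP-D3(BJ)/def2-SVP to ωB97X-D/def2-TZVP//B3LYP-D3(BJ)/def2-SVP, in electronic energy in the gas phase, raises the barrier, counted from the separated molecules, by 9.4 kcal/mol.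

The step leads to `CN1C[C@@H]([N+](=O)[O-])N(C(=O)C(F)(F)F)N1C`. The path has a reaction energy of -34.9 kcal/mol in electronic energy between the minima at the two ends of the path at B3LYP-D3(BJ)/def2-SVP in the gas phase. The step shows a reaction energy of -37.9 kcal/mol in electronic energy between the minima at the two ends of the path at ωB97M-V/def2-TZVP//B3LYP-D3(BJ)/def2-SVP in the gas phase. The calculation gives a reaction energy of -44.2 kcal/mol in electronic energy between the separate, relaxed molecules of the two sides at ωB97M-V/def2-TZVP//B3LYP-D3(BJ)/def2-SVP in the gas phase. The blind forecast of -37.0 kcal/mol for the reaction energy in electronic energy between the separate, relaxed molecules of the two sides at ωB97M-V/def2-TZVP//B3LYP-D3(BJ)/def2-SVP in the gas phase came out 7.2 kcal/mol too high.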